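`C[C:4](C)=[N+:8]=[N-:3].C[C:2](C)=[S:6]`

Let us begin with what has to be made: two new bonds, C4-S6 and N3-C2, in the reaction `C[C:4](C)=[N+:8]=[N-:3].C[C:2](C)=[S:6]>>C[C:4]1(C)[N:8]=[N:3][C:2](C)(C)[S:6]1`. C4-N8 drops to a single bond, and S6-C2 drops to a single bond. The step drawn here, read from left to right, is a 1,3-dipolar cycloaddition of a diazo compound to a thiocarbonyl group.

We read the left-hand side slowly. In `C[C:4](C)=[N+:8]=[N-:3]` the carbon C4 carries two methyl groups and is joined to N8, and N8 is joined to the terminal nitrogen N3. The formal charges sit on the two nitrogens: plus on N8, minus on N3. In `C[C:2](C)=[S:6]` the carbon C2 also carries two methyl groups and is double-bonded to S6. The thiocarbonyl group takes up both ends of the chain: its sulfur bonds to C4 and its carbon bonds to N3. Each of the four atoms C4, N3, C2 and S6 takes one new bond, while N8 takes none.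

On the right-hand side, `C[C:4]1(C)[N:8]=[N:3][C:2](C)(C)[S:6]1` is a five-membered ring with no formal charges. Two carbons, two nitrogens and one sulfur make up that ring. Walking round it from C4 we pass N8, N3, C2 and S6 and come back to C4. N8 and N3 are joined by a double bond, and C4 and C2 each carry their two methyl groups.

We need our conventions on the board now: energies are given in electronic energy at B3LYP-D3(BJ)/def2-SVP in the gas phase, unless something else is named, and a barrier is counted from the complex of the two partners. For the bonds, bond orders are Wiberg bond orders in the IAO basis.

Now we follow the path from the reactant end. Where along it does the transition state lie? The transition state lies at 38% of the stretch of the path in which the bonds change. At that place we put our eyes on C4-S6 and N3-C2. At 38% of the stretch of the path in which the bonds change the electronic energy at B3LYP-D3(BJ)/def2-SVP in the gas phase is 4.7 kcal/mol above the complex of the two partners, with C4-S6 at 2.54 Å (bond order 0.27), N3-C2 at 2.24 Å (0.29).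

How high is the barrier from the complex? The saddle point comes with a barrier of 4.7 kcal/mol in electronic energy above the complex of the two partners at B3LYP-D3(BJ)/def2-SVP in the gas phase, and beside it stands a barrier of 5.5 kcal/mol in electronic energy above the complex of the two partners at ωB97M-V/def2-TZVP//B3LYP-D3(BJ)/def2-SVP in the gas phase.

How far have the two forming bonds come at that saddle point? The two forming bonds have made 27% of their change in bond order at the transition state, on average: by that measure (under 40% early, over 60% late) it is early; where it lies on the way, in per cent of the stretch, is another measure. The path runs in one stage.

We go on along the path and look at C4-S6 and N3-C2 again. At 98% of the stretch of the path in which the bonds change the electronic energy at B3LYP-D3(BJ)/def2-SVP in the gas phase is 21.6 kcal/mol below the complex of the two partners, with C4-S6 at 2.00 Å (bond order 0.87), N3-C2 at 1.54 Å (0.93). The point at 98% of that stretch is not the path's end: its energy stands 4.4 kcal/mol above the minimum at the product end of the path. The step carries a reaction energy in electronic energy between the minima at the two ends of the path at B3LYP-D3(BJ)/def2-SVP in the gas phase that comes to -26.0 kcal/mol. This step's reaction energy is better taken from ωB97M-V/def2-TZVP, which on the same geometries gives -34.8 kcal/mol.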